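`Fc1ccc([C@H:7]2[CH:2]=[CH:6][S:9]2)cc1>>Fc1ccc(/[CH:7]=[CH:2]/[CH:6]=[S:9])cc1`

`c1ccc(O[C@H:7]2[CH:2]=[CH:6][S:9]2)cc1>>c1ccc(O/[CH:7]=[CH:2]/[CH:6]=[S:9])cc1`

As drawn, from left to right, either reaction is a four-electron ring opening of a 2H-thiete.

In the 4-fluorophenyl member and the phenoxy member alike, the reacting core is the same four-membered ring: sulfur S9 is bonded to the two carbons C6 and C7, a double bond joins C6 to C2, and a single bond joins C2 to C7. C7 is the saturated ring carbon, carrying one hydrogen and the varied group. In both reactions S9-C7 is the one bond that breaks as drawn, and none forms. In the same step, S9-C6 rises to a double bond, C2-C7 rises to a double bond, and C6-C2 drops to a single bond. The one group that is changed stands on C7, an end of the bond that breaks. In the 4-fluorophenyl member, C7 is bonded directly to a carbon of a benzene ring, and that ring carries fluorine at the para position. In the phenoxy member, C7 is bonded directly to an oxygen atom, and that oxygen carries an unsubstituted benzene ring. Each product is an open-chain thioaldehyde running C7, C2, C6, S9, with S9 as its terminal sulfur, the C2-C7 double bond drawn trans and the varied group on C7.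

One set of geometries, from the gas phase, serves both media; all barriers here are electronic energies from one level, B3LYP-D3(BJ)/def2-SVP; a barrier means, for both members, the height above the reactant at its lowest located minimum; gaps of 1.0 kcal/mol or less are left uncalled.

In the gas phase the barrier is 14.0 kcal/mol for the 4-fluorophenyl member and 7.8 kcal/mol for the phenoxy member; the phenoxy member's is the lower by 6.2 kcal/mol.

For the 4-fluorophenyl member the barrier in a conductor-like polarizable continuum model of toluene is 13.1 kcal/mol, for the phenoxy member it is 7.7 kcal/mol; between the two lies a gap of 5.4 kcal/mol, the phenoxy member being the lower.

The 4-fluorophenyl member's barrier moves by -0.9 kcal/mol from the gas phase to the conductor-like model of toluene, the phenoxy member's by -0.1 kcal/mol; the gap between the two, counted as the phenoxy member's barrier less the 4-fluorophenyl member's, changes from -6.2 kcal/mol to -5.4 kcal/mol, by 0.8 kcal/mol.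

With 114 pairs of 91 reactions of this class counted, by size, the median move is 0.6 kcal/mol for a barrier and 0.2 kcal/mol for a gap, and eight gaps of ten move by 0.5 kcal/mol or less; 72 of the pairs have a gap that is called in the gas phase: in the conductor-like model of toluene the order is kept in 69 of these, turned round in none and too close to call in 3; the count takes in this pair too.

If a further pair of this class is in question, what the gap is in the gas phase serves as the estimate in the conductor-like model of toluene, and eight of ten stay within 0.5 kcal/mol of that; the barriers themselves move at least twice as far: 0.6 kcal/mol in the median against 0.2 kcal/mol; how true the continuum model is lies outside these numbers.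

This pair's own move of the gap, 0.8 kcal/mol, lies beyond the 0.5 kcal/mol that covers eight cases of ten; and the order stands: the lower barrier is the phenoxy member's in the gas phase and in the conductor-like model of toluene.

How often such an estimate holds was counted on some computed cases of the class; for further cases it may hold less often.

The gas-phase barriers are better taken from ωB97M-V/def2-TZVP, which on the same geometries gives 21.6 kcal/mol for the 4-fluorophenyl member and 14.4 kcal/mol for the phenoxy member.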